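The bonds to be made can be read off `F[C:7](=[CH2:8])[CH:5]=[O:9].CCO[C:6]1=[CH:2]CCC1>>CCO[C@:6]12CCC[C@H:2]1[CH2:8][C:7](F)=[CH:5][O:9]2`: C8-C2 forms and O9-C6 forms. Along the path, C8-C7, C5-O9 and C2-C6 each drop to a single bond, and C7-C5 rises to a double bond. The ethoxy group stands on C6 and the fluorine on C7.

As drawn, from left to right, this step is a hetero-Diels-Alder reaction of a heterodiene with an alkene. The group on the reacting carbon of the ring sits under the diene's two inner atoms, and the ring that holds the reacting double bond points away from them.

How high does this one saddle point stand, and what becomes of that height when the kind of energy, the level and the medium change? To begin with, what follows is electronic energy at ωB97M-V/def2-TZVP on geometries from B3LYP-D3(BJ)/def2-SVP in the gas phase, with each barrier counted from the separated molecules, wherever nothing else is named. For this step the calculation finds a barrier that comes to 16.5 kcal/mol above the separated molecules, in electronic energy at ωB97M-V/def2-TZVP//B3LYP-D3(BJ)/def2-SVP in the gas phase.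

What does the vibrational ground state add to that figure? Zero-point energy is the vibrational energy that molecules keep even at absolute zero. With this term included, the step has a barrier that comes to 18.2 kcal/mol above the separated molecules, in electronic energy with zero-point energy at ωB97M-V/def2-TZVP//B3LYP-D3(BJ)/def2-SVP in the gas phase.

And the enthalpy? Here the step shows a barrier that comes to 17.5 kcal/mol above the separated molecules, in enthalpy at ωB97M-V/def2-TZVP//B3LYP-D3(BJ)/def2-SVP in the gas phase.

Where does the free energy stand? Two choices remain inside this kind of energy: the treatment of the low modes and the standard state. The plain harmonic choice gives a barrier that comes to 31.8 kcal/mol above the separated molecules, in free energy (harmonic, 1 atm) at ωB97M-V/def2-TZVP//B3LYP-D3(BJ)/def2-SVP in the gas phase. Swapping the treatment of the low modes gives a barrier that comes to 32.2 kcal/mol above the separated molecules, in free energy (low modes after Grimme, 1 atm) at ωB97M-V/def2-TZVP//B3LYP-D3(BJ)/def2-SVP in the gas phase. Swapping the standard state gives a barrier that comes to 29.9 kcal/mol above the separated molecules, in free energy (harmonic, 1 M) at ωB97M-V/def2-TZVP//B3LYP-D3(BJ)/def2-SVP in the gas phase. Both swaps at once give a barrier that comes to 30.3 kcal/mol above the separated molecules, in free energy (low modes after Grimme, 1 M) at ωB97M-V/def2-TZVP//B3LYP-D3(BJ)/def2-SVP in the gas phase.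

Do other levels on the same geometries give the same height? One set of structures, the saddle point and the minima on both sides as optimised at B3LYP-D3(BJ)/def2-SVP, gives a barrier in electronic energy above the separated molecules in the gas phase of 8.6 kcal/mol at B3LYP-D3(BJ)/def2-SVP, 13.4 kcal/mol at M06-2X/6-311+G(d,p), 12.2 kcal/mol at M06-2X/6-31G(d), 11.0 kcal/mol at PBE0-D3(BJ)/def2-TZVP and 16.5 kcal/mol at ωB97M-V/def2-TZVP.

How far does each stand from the level that made the geometries? First, in electronic energy in the gas phase, the change from B3LYP-D3(BJ)/def2-SVP to M06-2X/6-311+G(d,p)//B3LYP-D3(BJ)/def2-SVP raises the barrier, counted from the separated molecules, by 4.8 kcal/mol. Next, in electronic energy in the gas phase, the change from B3LYP-D3(BJ)/def2-SVP to M06-2X/6-31G(d)//B3LYP-D3(BJ)/def2-SVP raises the barrier, counted from the separated molecules, by 3.6 kcal/mol. Then, in electronic energy in the gas phase, the change from B3LYP-D3(BJ)/def2-SVP to PBE0-D3(BJ)/def2-TZVP//B3LYP-D3(BJ)/def2-SVP raises the barrier, counted from the separated molecules, by 2.4 kcal/mol.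

Does a continuum around the molecules move the barrier? For a start, going from the gas phase to a conductor-like polarizable continuum model of toluene at B3LYP-D3(BJ)/def2-SVP, in electronic energy, moves the barrier, counted from the separated molecules, by 0.5 kcal/mol: the two values count as about the same. Next, going from the gas phase to the SMD (solvation model based on density) continuum model of toluene at B3LYP-D3(BJ)/def2-SVP, in electronic energy, moves the barrier, counted from the separated molecules, by 0.3 kcal/mol: the two values count as about the same. Then, going from the gas phase to the SMD (solvation model based on density) continuum model of acetonitrile at B3LYP-D3(BJ)/def2-SVP, in electronic energy, moves the barrier, counted from the separated molecules, by 0.8 kcal/mol: the two values count as about the same.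

Where does the step lead? The path ends with a -23.3 kcal/mol reaction energy between the minima at the two ends of the path, in electronic energy at B3LYP-D3(BJ)/def2-SVP in the gas phase. The step has a -27.6 kcal/mol reaction energy between the minima at the two ends of the path, in electronic energy at ωB97M-V/def2-TZVP//B3LYP-D3(BJ)/def2-SVP in the gas phase.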